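Which bonds have to be broken and made in `O=[C:7]1[CH2:2][CH2:9][C@@H:1]1F>>O=[C:7]=[CH2:2].F[CH:1]=[CH2:9]`? C2-C9 breaks, C1-C7 breaks, C2-C7 rises to a double bond, and C9-C1 rises to a double bond.

The step drawn here, read from left to right, is a [2+2] cycloreversion of a cyclobutanone to a ketene and an alkene.

What is the molecule on the left? It is a cyclobutanone with one substituent. Its ring has four atoms, in the order C7, C2, C9, C1, and C1 closes the ring back onto C7. C7 is the carbonyl carbon and holds the oxygen by a double bond. C2 and C9 are the two methylene groups of the ring.

What sits at the remaining ring atom? C1 bears one hydrogen and the fluorine, and it is the one stereocentre of the molecule as drawn. The fluorine therefore stands on the ring carbon next to the carbonyl carbon.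

Where do the two breaking bonds lie in the ring? C2-C9 and C1-C7 stand opposite each other and share no atom, and each ring atom is an end of exactly one of them. The two remaining ring bonds, C2-C7 and C9-C1, join the same pairs of atoms on both sides of the arrow. The bonds to oxygen, fluorine and hydrogen appear on neither list of breaking bonds.

What is new on the right? The ring is gone, and two molecules stand in its place. In the ketene, C7 bears the oxygen and a double bond to C2, and C2 bears two hydrogens. In the alkene, C1 bears the fluorine, one hydrogen and a double bond to C9, and C9 bears two hydrogens. C1 has lost its stereocentre.

Both barriers count from the reactant at its lowest located minimum, at B3LYP-D3(BJ)/def2-SVP in the gas phase, with geometries and harmonic frequencies of that level; in this class one molecule passes through the saddle point.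

Zero-point energy is what a molecule's vibrations keep at absolute zero; a barrier takes in its change from starting point to saddle point.

52.3 kcal/mol in electronic energy, 49.6 kcal/mol with zero-point energy: a correction of -2.7 kcal/mol.

Over 44 counted reactions of the class: a median of -2.2 kcal/mol, -2.6 kcal/mol to -2.0 kcal/mol for four in five.

What to try on a further reaction of the class: take off 2.2 kcal/mol, allow a margin of 0.4 kcal/mol; at least four cases in five stayed inside that.

Here: 52.3 kcal/mol less 2.2 kcal/mol leaves 50.1 kcal/mol, against 49.6 kcal/mol computed: 0.5 kcal/mol apart, outside the margin.

How often such an estimate holds was counted on some computed cases of the class; for further cases it may hold less often.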